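Which bonds have to be made and broken in `[CH3:4][OH:7].c1cc(C[CH:1]=[O:3])co1>>[CH2:4]=[O:7].c1cc(C[CH2:1][OH:3])co1`? H4-C1 and H7-O3 form, while H4-C4 and O7-H7 break. H4 travels from C4 to C1, and H7 travels from O7 to O3. Between the heavy atoms, C4-O7 rises to a double bond and C1-O3 drops to a single bond. The ring in `[O:3]=[CH:1]Cc1ccoc1` has five atoms. C1 and O3 stand at the end of the side chain on that ring, and C4 and O7 belong to the small alcohol `CO`.

The step drawn here, read from left to right, is an uncatalysed transfer of two hydrogens from an alcohol to a carbonyl group.

What has to be known now? How high does the saddle point between these two ends stand? And when somebody quotes the barrier of this step, which kind of energy is meant, and counted from where? Does one saddle point carry one number at all?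

Unless something else is named, barriers are counted from the separated molecules and given in electronic energy, in the gas phase, at ωB97M-V/def2-TZVP//B3LYP-D3(BJ)/def2-SVP. The calculation assigns the saddle point a 30.3 kcal/mol barrier above the separated molecules, in electronic energy at ωB97M-V/def2-TZVP//B3LYP-D3(BJ)/def2-SVP in the gas phase.

Is that bare figure the whole story? Zero-point energy is the term to ask about next, and with it the step has a 28.0 kcal/mol barrier above the separated molecules, in electronic energy with zero-point energy at ωB97M-V/def2-TZVP//B3LYP-D3(BJ)/def2-SVP in the gas phase. What does a thermal correction add to that? Enthalpy brings a 26.8 kcal/mol barrier above the separated molecules, in enthalpy at ωB97M-V/def2-TZVP//B3LYP-D3(BJ)/def2-SVP in the gas phase.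

Free energy is the kind that a sceptic asks for next, and its reference has to be named along with it. The harmonic treatment brings out a 39.8 kcal/mol barrier above the separated molecules, in free energy (harmonic, 1 atm) at ωB97M-V/def2-TZVP//B3LYP-D3(BJ)/def2-SVP in the gas phase. How much hangs on the low modes? Their treatment after Grimme leaves a 40.1 kcal/mol barrier above the separated molecules, in free energy (low modes after Grimme, 1 atm) at ωB97M-V/def2-TZVP//B3LYP-D3(BJ)/def2-SVP in the gas phase.

The standard state of a free energy for dissolved species is the fixed reference concentration, the same for every species, at which reactants and saddle point are compared. Does that choice of reference move the figure? With it, the harmonic treatment gives a 37.9 kcal/mol barrier above the separated molecules, in free energy (harmonic, 1 M) at ωB97M-V/def2-TZVP//B3LYP-D3(BJ)/def2-SVP in the gas phase. The Grimme treatment of the low modes gives a 38.3 kcal/mol barrier above the separated molecules, in free energy (low modes after Grimme, 1 M) at ωB97M-V/def2-TZVP//B3LYP-D3(BJ)/def2-SVP in the gas phase.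

Where does the step lead? The path ends with a reaction energy of 7.1 kcal/mol between the minima at the two ends of the path, in electronic energy at ωB97M-V/def2-TZVP//B3LYP-D3(BJ)/def2-SVP in the gas phase. The step has a reaction energy of 8.6 kcal/mol between the minima at the two ends of the path, in electronic energy at B3LYP-D3(BJ)/def2-SVP in the gas phase.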